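Start with the groups on and next to the reacting atoms, read straight off the drawing: `[CH:1]#[N+:9][NH-:5].CC[C:6]#[C:8]C(=O)OC>>CC[c:6]1[cH:1][n:9][nH:5][c:8]1C(=O)OC`. As drawn, from left to right, this step is a 1,3-dipolar cycloaddition of a nitrile imine to an alkyne.

Nitrile imine, labelled: `[CH:1]#[N+:9][NH-:5]`. It is a chain of three atoms, C1, N9 and N5, and there is very little on it. C1 is a terminal carbon with one hydrogen, tied to N9 by a triple bond. N9 is the middle atom: it carries the formal positive charge, its only neighbours are C1 and N5, and it has no substituent. N5 carries the formal negative charge and one hydrogen.

Alkyne, labelled: `CC[C:6]#[C:8]C(=O)OC`. The triple bond C6-C8 is internal, with no hydrogen on either carbon. C6 carries an ethyl group. C8 carries a methyl ester, attached through its carbonyl carbon, so the two alkyne ends differ as drawn: ethyl on one, ester on the other. Neither group has labelled atoms, and both are the same in the product as in the alkyne.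

Now the pairing, which is the thing to keep straight. C1-C6 forms, joining the terminal carbon of the nitrile imine to the ethyl-bearing alkyne carbon. N5-C8 forms, joining the hydrogen-bearing nitrogen to the ester-bearing alkyne carbon. Those are the two new bonds, and both run between the two molecules. C1-N9 and C6-C8 are triple in the reactants and ring bonds in the product; each pair of atoms stays bonded. No atom leaves: everything in both reactants ends up in one molecule.

What is new in the product `CC[c:6]1[cH:1][n:9][nH:5][c:8]1C(=O)OC` is a neutral five-membered ring, the pyrazole ring, with the formal charges gone from the drawing. C1 and N5 each keep their one hydrogen, C6 bears the ethyl group, C8 bears the ester, and N9 is a ring nitrogen bonded to its two ring neighbours.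

Counted from the separated molecules; in this class two molecules meet at the saddle point; all at B3LYP-D3(BJ)/def2-SVP, geometries and harmonic frequencies too, as ideal gases at 298.15 K and 1 atm each. From electronic to Gibbs free energy a barrier adds three changes: zero-point energy, thermal enthalpy, and entropy times minus the temperature. This reaction's barrier: 4.0 kcal/mol in electronic energy, 17.6 kcal/mol in free energy; the correction is +13.6 kcal/mol. The entropy term alone comes to +13.1 kcal/mol: at the saddle point two molecules move as one unit, and free motion has turned into vibration. 108 reactions of the class are counted: their median correction is +12.3 kcal/mol, and four of five run from +11.3 kcal/mol to +13.9 kcal/mol; here it lies inside that range. For a further reaction of the class: its electronic barrier plus 12.3 kcal/mol, margin 1.6 kcal/mol: enough in at least four of five counted reactions. 4.0 kcal/mol plus 12.3 kcal/mol makes 16.3 kcal/mol; computed: 17.6 kcal/mol; the gap, 1.3 kcal/mol, lies inside the margin.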